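Two bonds have to be made in `CC[N+:5](=[CH2:2])[O-:6].N#Cc1cccc([C:1]#[CH:4])c1>>CC[N:5]1[CH2:2][CH:4]=[C:1](c2cccc(C#N)c2)[O:6]1`: C2-C4, from the methylene carbon to the terminal carbon of the triple bond, and O6-C1, from the negatively charged oxygen to the carbon of the triple bond that carries the aryl ring. Of the bonds already present, C2-N5 drops to a single bond, and C4-C1 is drawn triple on the left and double on the right. N5 carries the ethyl group and a formal positive charge, and O6 a formal negative charge. In the drawn product, N5 and O6 stand in a five-membered ring with C2, C4 and C1, and the aryl ring with its cyano group stays on C1.

The step drawn here, read from left to right, is a 1,3-dipolar cycloaddition of a nitrone to an alkyne.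

At the saddle point the reacting atoms form a ring of five atoms. That saddle point and the minima on both sides were optimised at B3LYP-D3(BJ)/def2-SVP, and every other level discussed here is a single point on those structures. How high is the barrier at the level that supplied the structures? What does each of the other levels give for this saddle point? And by how much does each differ from the geometry's own level?

For the energies that concern us, unless something else is named, barriers are counted from the separated molecules and given in electronic energy, in the gas phase, at B3LYP-D3(BJ)/def2-SVP. The geometry's own level yields a barrier that comes to 5.6 kcal/mol above the separated molecules, in electronic energy at B3LYP-D3(BJ)/def2-SVP in the gas phase.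

Two of the other levels differ from each other in basis set alone. One of them gives a barrier that comes to 12.2 kcal/mol above the separated molecules, in electronic energy at B3LYP/6-31G(d)//B3LYP-D3(BJ)/def2-SVP in the gas phase. Its partner gives a barrier that comes to 13.1 kcal/mol above the separated molecules, in electronic energy at B3LYP/def2-SVP//B3LYP-D3(BJ)/def2-SVP in the gas phase.

The remaining two levels share a basis set and differ in functional. The calculation here arrives at a barrier that comes to 11.7 kcal/mol above the separated molecules, in electronic energy at ωB97M-V/def2-TZVP//B3LYP-D3(BJ)/def2-SVP in the gas phase. The other member of this pair yields a barrier that comes to 12.8 kcal/mol above the separated molecules, in electronic energy at ωB97X-D/def2-TZVP//B3LYP-D3(BJ)/def2-SVP in the gas phase.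

The minima on the two sides also carry a reaction energy at each level. The level of the structures yields a reaction energy of -51.2 kcal/mol between the separate, relaxed molecules of the two sides, in electronic energy at B3LYP-D3(BJ)/def2-SVP in the gas phase. The pair that differs in basis set begins with a reaction energy of -46.2 kcal/mol between the separate, relaxed molecules of the two sides, in electronic energy at B3LYP/6-31G(d)//B3LYP-D3(BJ)/def2-SVP in the gas phase. Its partner gives a reaction energy of -44.3 kcal/mol between the separate, relaxed molecules of the two sides, in electronic energy at B3LYP/def2-SVP//B3LYP-D3(BJ)/def2-SVP in the gas phase. The pair that shares a basis set opens with a reaction energy of -51.3 kcal/mol between the separate, relaxed molecules of the two sides, in electronic energy at ωB97M-V/def2-TZVP//B3LYP-D3(BJ)/def2-SVP in the gas phase. Its other member gives a reaction energy of -49.3 kcal/mol between the separate, relaxed molecules of the two sides, in electronic energy at ωB97X-D/def2-TZVP//B3LYP-D3(BJ)/def2-SVP in the gas phase.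

Now each barrier can be set against the level that produced the structures, in the order used so far. Taking the levels in turn, with B3LYP-D3(BJ)/def2-SVP as the reference, B3LYP/6-31G(d)//B3LYP-D3(BJ)/def2-SVP gives a barrier, counted from the separated molecules, that is 6.6 kcal/mol higher, in electronic energy in the gas phase. Among the levels that share a basis set, with B3LYP-D3(BJ)/def2-SVP as the reference, ωB97M-V/def2-TZVP//B3LYP-D3(BJ)/def2-SVP gives a barrier, counted from the separated molecules, that is 6.1 kcal/mol higher, in electronic energy in the gas phase. For the other member of that pair, with B3LYP-D3(BJ)/def2-SVP as the reference, ωB97X-D/def2-TZVP//B3LYP-D3(BJ)/def2-SVP gives a barrier, counted from the separated molecules, that is 7.2 kcal/mol higher, in electronic energy in the gas phase.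

One question remains for this saddle point: what does the dispersion term carried by the level of the structures contribute? At B3LYP-D3(BJ)/def2-SVP, in electronic energy, the D3(BJ) dispersion term lowers the barrier, counted from the separated molecules, by 7.5 kcal/mol.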